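In `C[N:5]1[C:2](=[O:6])[C:7](=O)[CH:8]=[C:3]1c1cc(F)cc(F)c1>>C/[N:5]=[C:3](\c1cc(F)cc(F)c1)[CH:8]=[C:7]=O.[C-:2]#[O+:6]` the bonds to be broken are N5-C2 and C2-C7, and no bond forms between atoms that start apart. Both bonds belong to the five-membered ring of the reactant, which runs from N5 through C2, C7, C8 and C3 back to N5. C2 is a carbonyl carbon, double-bonded to O6 and standing between N5 and C7. C7 is a second carbonyl carbon, its oxygen unlabelled, and it is bonded on its other side to C8. C8 carries one hydrogen and is joined by a double bond to C3. C3 bears an aryl group, a phenyl ring with fluorine at both positions meta to C3, and N5 bears a methyl group. Loss of C2 opens the ring and removes that atom with O6 as carbon monoxide, a separate molecule in which C2-O6 is drawn as a triple bond, with a formal negative charge on C2 and a formal positive charge on O6. The organic product is an open chain: N5-C3 rises to a double bond, C8-C3 drops to a single bond, and C7-C8 rises to a double bond. C7 ends as the central carbon of a ketene, doubly bonded to C8 and to its oxygen. 37 reactions that we have computed ourselves make up a card (the numbers of one class's reactions, counted together) of this reaction's class: each is, as drawn, a loss of carbon monoxide from a pyrrole-2,3-dione to an imidoylketene; all of them start from a 1-methylpyrrole-2,3-dione with an aryl or hetaryl group at position 5 and hydrogen, a methyl group or chlorine at position 4. The setting: electronic energy, ωB97M-V/def2-TZVP//B3LYP-D3(BJ)/def2-SVP, the gas phase; a barrier is measured from the minimum at the reactant end of the path. 47.3 kcal/mol is the card's median barrier, and 43.7 kcal/mol to 47.9 kcal/mol holds eight of ten of its barriers. As an estimate for a member left out, the median of the others has a mean absolute error of 0.9 kcal/mol; for 86% of the members it lies within two kcal/mol. Left out in its turn, this reaction is given 47.3 kcal/mol. Calculated, this reaction's barrier is 42.8 kcal/mol. Among the card's barriers this one lies under the lower end of the span that holds eight of ten. The estimate missed by 4.5 kcal/mol, too high; that is larger than the card's mean error of 0.9 kcal/mol. At the saddle point, the card has N5-C2 between 2.08 Å and 2.16 Å in eight of ten reactions and estimates 2.13 Å; calculated: 2.09 Å; the card has C2-C7 between 2.27 Å and 2.31 Å in eight of ten reactions and estimates 2.30 Å; calculated: 2.28 Å.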